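`CO[C:5]1=[N:3][C@H:8](COC(C)=O)[CH2:9]1>>CO[C:5](/[N:3]=[CH:8]/COC(C)=O)=[CH2:9]`

`CO[C:5]1=[N:3][C@H:8](C2OCCO2)[CH2:9]1>>CO[C:5](/[N:3]=[CH:8]/C1OCCO1)=[CH2:9]`

Taken from left to right as drawn, the one reaction is a four-electron ring opening of a 1-azetine and so is the other.

The acetoxymethyl member and the 1,3-dioxolan-2-yl member differ in one group, each carrying the group it is named for. The acetoxymethyl group is bonded through its methylene carbon, which carries the acetate oxygen; the 1,3-dioxolan-2-yl group is bonded through the ring carbon between its two oxygens. On the left-hand side, each member is a four-membered ring of C5, N3, C8 and C9, with a methoxy group on C5, a double bond between C5 and N3, and C9 as a ring methylene carbon. On the right-hand side, the ring is open: each member is a chain running from C9, now a terminal methylene carbon, through C5 with its methoxy group and N3 to C8. In both members, C9-C8 breaks. C9-C5 rises to a double bond, N3-C8 rises to a double bond, and C5-N3 drops to a single bond. The changed group stands on C8 on both sides, directly on an atom whose bonds change: on the left, C8 is the ring carbon bonded to N3 and C9; on the right, it is the carbon end of the double bond to N3.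

Which member has the lower, that is the more negative, reaction energy is said only for differences above 1.0 kcal/mol; the four reaction energies are electronic energies, computed for the gas phase; the same structures, those optimised at B3LYP-D3(BJ)/def2-SVP, are used at both levels; a reaction energy is, for both members, the difference between the reactant and the product, each at its lowest located minimum, left-hand side subtracted from right-hand side.

At B3LYP-D3(BJ)/def2-SVP, 1.0 kcal/mol is computed as the reaction energy of the acetoxymethyl member, 4.5 kcal/mol as that of the 1,3-dioxolan-2-yl member; the acetoxymethyl member's reaction energy is the lower of the two, by 3.5 kcal/mol.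

Taken at ωB97M-V/def2-TZVP, the reaction energy is 5.8 kcal/mol in the acetoxymethyl member's case and 9.1 kcal/mol in the 1,3-dioxolan-2-yl member's: the acetoxymethyl member is lower in reaction energy by 3.3 kcal/mol.

The 1,3-dioxolan-2-yl member's reaction energy less the acetoxymethyl member's equals the energy of an exchange on paper, in which the 1,3-dioxolan-2-yl member's reaction runs forwards and the acetoxymethyl member's backwards.

Putting ωB97M-V/def2-TZVP in place of B3LYP-D3(BJ)/def2-SVP shifts the acetoxymethyl member's reaction energy by +4.8 kcal/mol and the 1,3-dioxolan-2-yl member's by +4.6 kcal/mol; the difference reads +3.5 kcal/mol at B3LYP-D3(BJ)/def2-SVP and +3.3 kcal/mol at ωB97M-V/def2-TZVP and so changes by 0.2 kcal/mol.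

Within the class (399 counted pairs from 336 reactions), by size, reaction energies shift by 5.2 kcal/mol in the median and differences change by 0.8 kcal/mol; eight in ten differences change by no more than 1.6 kcal/mol; a lower member is named at B3LYP-D3(BJ)/def2-SVP in 308 pairs; at ωB97M-V/def2-TZVP that member stays lower in 261, gives way in none, and the call is too close in 47; this pair is part of that count.

Looking ahead to the next pair of this class, carry the difference at B3LYP-D3(BJ)/def2-SVP over unchanged; eight times out of ten the difference at ωB97M-V/def2-TZVP lies within 1.6 kcal/mol of that; the ranking is kept in 261 of 308 ranked pairs; for a single reaction energy the median shift is 5.2 kcal/mol, two times the difference's 0.8 kcal/mol or more; agreement between the two settings is counted; the accuracy of either level is a separate matter.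

In this pair the difference changes by 0.2 kcal/mol, within the rule's 1.6 kcal/mol; the ranking is the same both times: the acetoxymethyl member lies lower at B3LYP-D3(BJ)/def2-SVP and at ωB97M-V/def2-TZVP.

How often such an estimate holds was counted on some computed cases of the class; for further cases it may hold less often.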